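What can be read off the drawing before any energy is asked for? The reactant `C[C@H:9]1[NH:1][CH2:5][C:3]1=O` is a ring of four atoms. C9 carries a methyl group and the hydrogen H9, and it is bonded on one side to the nitrogen N1 and on the other to the carbonyl carbon C3. C5 sits on the opposite side of C3, is bonded to N1 as well, and carries H5. The two hydrogens that matter thus stand on the two carbons flanking the carbonyl group.

What has to happen to reach `C[C+:9]1[NH:1][CH:5]=[C:3]1[O-]` and `[H][H]`? C9-H9 breaks, C5-H5 breaks, and H9-H5 forms. In the ring product as drawn, C9 bears a positive formal charge and the oxygen on C3 a negative one, the bond from C3 to that oxygen drops to a single bond, and C5-C3 rises to a double bond. At the saddle point the reacting atoms form a ring of five atoms.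

A sceptic then asks what an energy for this step means at all. The convention must be fixed: what follows is electronic energy at B3LYP-D3(BJ)/def2-SVP in the gas phase wherever nothing else is named, with each barrier counted from the minimum at the reactant end of the path. That is also the level at which the saddle point and the minima on both sides were optimised; every other level is a single point on those geometries.

How high is the climb, and how does the figure change with the level named beside it? The calculation gives a barrier of 82.2 kcal/mol in electronic energy above the minimum at the reactant end of the path at B3LYP-D3(BJ)/def2-SVP in the gas phase. What remains when the dispersion term is left off? The calculation gives a barrier of 83.3 kcal/mol in electronic energy above the minimum at the reactant end of the path at B3LYP/def2-SVP//B3LYP-D3(BJ)/def2-SVP in the gas phase. What does the next functional say, with its own basis set? Here the calculation gives a barrier of 89.5 kcal/mol in electronic energy above the minimum at the reactant end of the path at M06-2X/def2-TZVP//B3LYP-D3(BJ)/def2-SVP in the gas phase. And the last functional of the set? It gives a barrier of 89.2 kcal/mol in electronic energy above the minimum at the reactant end of the path at ωB97M-V/def2-TZVP//B3LYP-D3(BJ)/def2-SVP in the gas phase.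

Where does the path end in energy? For the products the calculation gives a reaction energy of 73.8 kcal/mol in electronic energy between the minima at the two ends of the path at B3LYP-D3(BJ)/def2-SVP in the gas phase. The same end points then yield a reaction energy of 73.2 kcal/mol in electronic energy between the minima at the two ends of the path at B3LYP/def2-SVP//B3LYP-D3(BJ)/def2-SVP in the gas phase. Next comes a reaction energy of 77.1 kcal/mol in electronic energy between the minima at the two ends of the path at M06-2X/def2-TZVP//B3LYP-D3(BJ)/def2-SVP in the gas phase. The fourth value is a reaction energy of 78.1 kcal/mol in electronic energy between the minima at the two ends of the path at ωB97M-V/def2-TZVP//B3LYP-D3(BJ)/def2-SVP in the gas phase.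

How do the barriers stand against the geometry's own level? According to the calculation, at B3LYP-D3(BJ)/def2-SVP, in electronic energy, the D3(BJ) dispersion term lowers the barrier, counted from the minimum at the reactant end of the path, by 1.1 kcal/mol. Going from B3LYP-D3(BJ)/def2-SVP to M06-2X/def2-TZVP//B3LYP-D3(BJ)/def2-SVP, in electronic energy in the gas phase, raises the barrier, counted from the minimum at the reactant end of the path, by 7.3 kcal/mol. Going from B3LYP-D3(BJ)/def2-SVP to ωB97M-V/def2-TZVP//B3LYP-D3(BJ)/def2-SVP, in electronic energy in the gas phase, raises the barrier, counted from the minimum at the reactant end of the path, by 7.0 kcal/mol.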